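Student: How high is the barrier for folding `[H]/N=C(/O)CC(N)=O` into `N[C@@]1(O)CC(=O)N1`, and what does the transition state look like?

Tutor: Let me begin with what a forecaster thought on seeing only the two structures. The forecaster pictured a chain that would fold into a four-membered lactam in one motion. It reasoned that the amino group would have to hold on to two carbons while the imine nitrogen reached for one of them. The forecaster argued that such an array of small rings should give badly bent bonds and poor overlap. It thought that the hydroxyl group would feed electron density into its carbon, and that this carbon should then be a poor acceptor. The forecaster assumed that the amide carbon would resist giving up its nitrogen. From all this the forecaster expected a barrier above anything typical of ordinary amide chemistry. The forecaster judged that the product should be less stable than the reactant, so it expected a late transition state. The bond to the leaving nitrogen was expected to be largely broken, and the forecaster thought the new bond of that nitrogen would be on its way toward forming.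

Now the structures themselves, with labels: `[H]/[N:7]=[C:4](/O)C[C:1](=O)[NH2:9]>>O=[C:1]1C[C@:4](O)([NH2:9])[NH:7]1`. The amino nitrogen N9 sits on the carbonyl carbon C1 in the reactant and on C4 in the product. C1-N9 breaks. C4-N9 forms, and C1-N7 forms as the ring bond of the lactam. At the saddle point the reacting atoms C1, N9, C4 and N7 make up a ring of four atoms.

Take the migrating nitrogen and its new partner. The optimised saddle point has C4-N9 measuring 1.55 Å at the transition state, on the way to C4-N9 measuring 1.44 Å at the product end of the path. On that distance, the blind forecast of 1.88 Å for C4-N9 at the transition state was 0.33 Å too long. Next, the bond that N9 gives up. It starts as C1-N9 measuring 1.36 Å at the reactant end of the path, and the calculation finds C1-N9 measuring 1.72 Å at the transition state. The forecast of 2.00 Å for C1-N9 was 0.28 Å too long. The ring closure remains: C1-N7 at the transition state, 2.15 Å, is longer than C4-N9, 1.55 Å.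

Distances are one view, bond orders another; here the charges are IAO charges and the bond orders are of Wiberg's kind, in the IAO basis. By that count C4-N9 stands at 78% of its change in bond order at the transition state, while C1-N7 stands at 30% of its change in bond order. For the third bond, C1-N9 stands at 52% of its change in bond order. Across the set, the three forming and breaking bonds have made 53% of their change in bond order on average. As for where the saddle point lies along the path, the blind forecast that the transition state would be late does not hold: the transition state is central.

Last, your question about the height. A word on conventions: energies are given in electronic energy at B3LYP-D3(BJ)/def2-SVP in the gas phase, unless something else is named, and a barrier is counted from the minimum at the reactant end of the path. The two ends of the path are separated by a reaction energy of 20.8 kcal/mol in electronic energy between the minima at the two ends of the path at B3LYP-D3(BJ)/def2-SVP in the gas phase. The climb to the saddle point comes out as an 82.9 kcal/mol barrier in electronic energy above the minimum at the reactant end of the path at B3LYP-D3(BJ)/def2-SVP in the gas phase. Against that figure, the blind forecast of 63.0 kcal/mol for the barrier in electronic energy above the minimum at the reactant end of the path at B3LYP-D3(BJ)/def2-SVP in the gas phase was 19.9 kcal/mol too low.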